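Notes to self, reading the drawing: `C[C:8](C)=[N+:5](c1c(F)c(F)c(F)c(F)c1F)[BH3-:1]>>C[CH:8](C)[N:5](c1c(F)c(F)c(F)c(F)c1F)[BH2:1]`. Start with the neighbours of the reacting atoms. C8 carries two methyl groups and is double-bonded to N5, which puts no hydrogen on C8 in the reactant. N5 carries a pentafluorophenyl ring, with fluorine on all five free ring carbons, including both ring carbons flanking the one attached to N5. N5 is also joined to B1. B1 carries three hydrogens, one of them H1, the atom to watch. The formal charges on the left are plus on N5 and minus on B1, and the molecule as a whole is neutral. The reactant is a single molecule, a boron unit held on the nitrogen of an imine, and this step needs no second partner. The atoms in play form a chain: B1 to N5 to C8, with C8 two bonds away from boron. H1 travels from B1 across to C8 within that one molecule: B1-H1 breaks, H1-C8 forms, and C8-N5 drops to a single bond. What is new in the product: C8 now bears the former H1, B1 bears two hydrogens, and N5 and B1 have lost their formal charges.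

This reaction's class has a card (the numbers of one class's reactions, counted together), which rests on 57 reactions of our own computing; each is, as drawn, a hydride shift from boron to carbon in the Lewis adduct of a borane and an imine; without exception they start from the adduct of borane, dimethylborane, or another borane with a hydrogen on boron, and the N-methylimine of cyclobutanone, an imine of formaldehyde, an imine of acetone, or an N-methyl ketimine with two identical carbon groups on the imine carbon, and have their barrier counted from that adduct, not from the free reactants. All energies here are electronic, at ωB97M-V/def2-TZVP//B3LYP-D3(BJ)/def2-SVP in the gas phase, and a barrier is measured from the minimum at the reactant end of the path. Eight of ten barriers of the card lie between 20.9 kcal/mol and 28.8 kcal/mol; the median is 25.1 kcal/mol. Tried on its own members, each left out in turn, the median of the others misses the calculated barrier by 2.6 kcal/mol on the mean; 49% of these estimates lie within two kcal/mol. The estimate for this reaction is 25.0 kcal/mol: the median of the members beside it. The calculation on this reaction itself puts the barrier at 27.7 kcal/mol. This reaction's barrier falls inside the span of eight of ten of the card's barriers. Estimate and calculation lie 2.7 kcal/mol apart, the estimate too low; on the mean the card errs by 2.6 kcal/mol, so this miss is about as large. At the saddle point, for H1-C8 eight of ten of the card's reactions have 1.88 Å to 1.99 Å, the card estimates 1.92 Å, and the calculation gives 2.12 Å; for B1-H1 eight of ten of the card's reactions have 1.25 Å to 1.27 Å, the card estimates 1.26 Å, and the calculation gives 1.24 Å.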